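`C=C[C:3]#[N+:6][O-:2].CC(C)/[CH:8]=[CH:1]/[N+](=O)[O-]`

Two new bonds have to be made here, C3-C1 and O2-C8, and in the same step C3-N6 drops to a double bond and C1-C8 drops to a single bond. Nothing is drawn as breaking: every atom joined to another in the reactants stays joined to it in the product. The whole change, with its labels, is `C=C[C:3]#[N+:6][O-:2].CC(C)/[CH:8]=[CH:1]/[N+](=O)[O-]>>C=C[C:3]1=[N:6][O:2][C@H:8](C(C)C)[C@H:1]1[N+](=O)[O-]`.

The molecule that supplies C3, N6 and O2 is `C=C[C:3]#[N+:6][O-:2]`. Its three reacting atoms make an unbranched chain. C3 is triply bonded to N6, N6 bears a formal positive charge, and O2, singly bonded to N6, bears a formal negative charge. The sole substituent on C3 is a vinyl group, so this carbon carries no hydrogen.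

The other molecule, `CC(C)/[CH:8]=[CH:1]/[N+](=O)[O-]`, is an alkene drawn with E geometry. Its two doubly bonded carbons, C8 and C1, each carry one hydrogen. C8 bears an isopropyl group and C1 bears a nitro group, and these two groups are drawn on opposite sides of the double bond.

The product, `C=C[C:3]1=[N:6][O:2][C@H:8](C(C)C)[C@H:1]1[N+](=O)[O-]`, contains a five-membered ring that runs from C3 through N6, O2, C8 and C1 and back to C3. The double bond of this ring lies between C3 and N6, and O2 remains singly attached to N6. The formal charges on N6 and O2 are gone. The vinyl group stays on C3, with its own double bond drawn unchanged. The isopropyl group stays on C8, the ring carbon attached to O2. The nitro group stays on C1, the ring carbon attached to C3, and it keeps its formal charges. C8 and C1 are now neighbouring ring carbons, each with one hydrogen and one substituent, and both are drawn as stereocentres.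

This reaction's class has a card, which rests on 37 reactions of our own computing; each is, as drawn, a 1,3-dipolar cycloaddition of a nitrile oxide to an alkene, and has a path that joins its two ends; all of them pair a nitrile oxide with an (E)-1,2-disubstituted alkene, and have 13 to 16 non-hydrogen atoms in all. Energies are electronic energies at ωB97M-V/def2-TZVP//B3LYP-D3(BJ)/def2-SVP in the gas phase; a barrier counts from the separated molecules. The card's median barrier is 11.5 kcal/mol, and eight of ten of its barriers lie between 8.7 kcal/mol and 14.1 kcal/mol. The card's test on itself: each member is left out in turn and given the median of the others; the mean absolute error is 1.8 kcal/mol, and 65% of the estimates lie within two kcal/mol. The card's estimate for this reaction, made without it, comes to 11.5 kcal/mol. Computed for this reaction itself, the barrier is 11.2 kcal/mol. Among the card's barriers this one lies inside the span that holds eight of ten. The estimate is 0.3 kcal/mol too high; this miss is smaller than the card's mean error, 1.8 kcal/mol. At the saddle point, C3-C1: between 2.10 Å and 2.23 Å in eight of ten of the card's reactions, 2.18 Å by the card's estimate, 2.22 Å in the calculation; O2-C8: between 2.22 Å and 2.42 Å in eight of ten of the card's reactions, 2.31 Å by the card's estimate, 2.22 Å in the calculation. The saddle point is early, judged by how far the bond changes have come.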